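What can I work out about this step from the structures alone, `O=[C:9]=[CH:2]Br.N#Cc1cccc([CH:4]=[O:5])c1>>N#Cc1cccc([C@@H:4]2[C@H:2](Br)[C:9](=O)[O:5]2)c1`, before any calculation comes in?

The forecaster reasoned that the carbonyl oxygen of the aldehyde would attack C9, the central carbon of the ketene. To see where that thought starts, read the drawing. C9 sits between C2 and the oxygen of its own carbonyl group, and C2 carries the bromine. C4 is the aldehyde carbon, double-bonded to O5 and attached to a benzene ring with a cyano group in the meta position. The step drawn here, read from left to right, is a [2+2] cycloaddition of a ketene with a carbonyl compound to a beta-lactone. Partner A is `O=[C:9]=[CH:2]Br`, which bears C2 and C9, and partner B is `N#Cc1cccc([CH:4]=[O:5])c1`, which bears C4 and O5. Two bonds form, C2-C4 and C9-O5. C2-C9 drops to a single bond, and C4-O5 drops to a single bond. Now follow the atoms around the new ring: C4 is bonded to C2, C2 to C9, C9 to O5 and O5 back to C4. The ring of the drawn product has four atoms, with the bromine on one ring carbon and the aryl group on another.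

The forecaster expected C9-O5 to be fairly short at the transition state. It expected C2-C4 to be still long there. The forecaster argued that the bromine on C2 should make C9 more electrophilic and should lower the barrier somewhat. It reasoned that the meta cyano group should make the carbonyl oxygen a poorer nucleophile and should add slightly to the barrier. The forecaster judged that a step with no Lewis acid would not be fast. It concluded that a structure lying between reactant and product would make the transition state central.

Now we can turn to the calculation. Along the path the bonds change in one stage, and the saddle point has a single imaginary frequency of 368i cm-1. The optimised structure has a C9-O5 distance of 1.71 Å at the transition state. The forecast of 1.95 Å for C9-O5 is 0.24 Å longer than the calculated value. For the carbon-carbon bond the structure has a C2-C4 distance of 2.44 Å. The forecast of 2.35 Å for C2-C4 is 0.09 Å shorter than the calculated value and counts as a hit. The closed ring then has a C2-C4 distance of 1.56 Å at the product end of the path and a C9-O5 distance of 1.37 Å.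

How far has each bond come? Bond orders are Wiberg bond orders in the IAO basis and charges are IAO charges, at B3LYP-D3(BJ)/def2-SVP. The forming bonds stand at a bond order of 0.49 for C9-O5 at the transition state and a bond order of 0.23 for C2-C4. The two old double bonds show a bond order of 1.37 for C2-C9 and a bond order of 1.35 for C4-O5. C9-O5 has covered 47% of the way to its product bond order, and C2-C4 has covered 23% of the way to its product bond order. The two forming bonds have made 35% of their change in bond order on average. The same structure has a synchronicity of 0.66 at the transition state. The blind forecast that the transition state would be central does not hold: the saddle point is early.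

What about electrons moving between the two molecules? Partner A has taken up 0.04 e of charge at the transition state, and partner B has given up 0.04 e of charge at the transition state. On the frontier orbitals, the gap from the HOMO of partner B to the LUMO of partner A at B3LYP-D3(BJ)/def2-SVP, 5.3 eV, is larger than the gap from the HOMO of partner A to the LUMO of partner B at B3LYP-D3(BJ)/def2-SVP, 4.0 eV.

Only the energies remain. The level is ωB97M-V/def2-TZVP//B3LYP-D3(BJ)/def2-SVP in the gas phase and the energies are given in electronic energy, unless something else is named; a barrier is counted from the complex of the two partners. Over the whole step the calculation has a reaction energy of -28.3 kcal/mol in electronic energy between the minima at the two ends of the path at ωB97M-V/def2-TZVP//B3LYP-D3(BJ)/def2-SVP in the gas phase. The climb to the saddle point is the last question. The barrier in electronic energy above the complex of the two partners in the gas phase, always with the saddle point and the minima on both sides as optimised at B3LYP-D3(BJ)/def2-SVP, comes to 21.3 kcal/mol at B3LYP-D3(BJ)/def2-SVP, 19.5 kcal/mol at B3LYP-D3(BJ)/6-31G(d), 22.5 kcal/mol at B3LYP-D3(BJ)/def2-TZVP, 25.5 kcal/mol at ωB97X-D/def2-SVP and 25.3 kcal/mol at ωB97M-V/def2-TZVP. The blind forecast of 26.0 kcal/mol for the barrier in electronic energy above the complex of the two partners at ωB97M-V/def2-TZVP//B3LYP-D3(BJ)/def2-SVP in the gas phase lies 0.7 kcal/mol over the calculated value and counts as a hit.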